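`CCOC(=O)C[c:7]1[n:9][n:8][n:5](C)[n:6]1`

Two bonds have to break, C7-N9 and N5-N8, and no pair of atoms that is unbonded in the reactant becomes bonded in the products. The whole change is drawn as `CCOC(=O)C[c:7]1[n:9][n:8][n:5](C)[n:6]1>>CCOC(=O)C[C:7]#[N+:6][N-:5]C.[N:9]#[N:8]`. The reactant, `CCOC(=O)Cc1nnn(C)n1`, is a tetrazole: a ring of five atoms, one carbon and four nitrogens. With labels it reads `CCOC(=O)C[c:7]1[n:9][n:8][n:5](C)[n:6]1`. Going round the ring from C7, the atoms are N9, N8, N5 and N6, and N6 is joined back to C7. N5 carries a methyl group. C7 carries a methylene group, whose other neighbour is the carbonyl carbon of an ethyl ester. N6, N8 and N9 carry no substituent.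

Cutting C7-N9 and N5-N8 divides the ring into a piece of two atoms and a piece of three atoms. The piece of two atoms is N8 and N9, and it departs as dinitrogen, `[N:9]#[N:8]`, with N8-N9 as its triple bond. The piece of three atoms is the open chain C7, N6, N5 of the product `CCOC(=O)CC#[N+][N-]C`, with labels `CCOC(=O)C[C:7]#[N+:6][N-:5]C`. In this nitrile imine, C7-N6 is drawn as a triple bond, N6 bears a formal positive charge and N5 a formal negative charge. Both substituents stay where they were. The methylene group and the ethyl ester beyond it remain on C7, at one end of the chain, and the methyl group remains on N5, at the other end. None of the bonds inside the ester group or the methyl group changes.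

39 reactions that we have computed ourselves make up a card of this reaction's class: each, as drawn, a loss of dinitrogen from a 2,5-disubstituted tetrazole to a nitrile imine, each with a path that joins its two ends; all of them have an acceptor group, an alkyl group or a substituted alkyl group as their varied group. At ωB97M-V/def2-TZVP//B3LYP-D3(BJ)/def2-SVP in the gas phase, all energies are electronic; a barrier counts from the minimum at the reactant end of the path. The card's barriers have a median of 51.5 kcal/mol; eight of ten lie between 45.7 kcal/mol and 52.9 kcal/mol. The card's test on itself: each member is left out in turn and given the median of the others; the mean absolute error is 2.3 kcal/mol, and 79% of the estimates lie within two kcal/mol. Made without this reaction, the estimate is 51.4 kcal/mol. Computed for this reaction itself, the barrier is 51.8 kcal/mol. Among the card's barriers this one lies inside the span that holds eight of ten. The estimate came out 0.4 kcal/mol too low, a miss smaller than the card's mean error of 2.3 kcal/mol. At the saddle point, for C7-N9 eight of ten of the card's reactions have 1.78 Å to 1.83 Å, the card estimates 1.81 Å, and the calculation gives 1.80 Å; for N5-N8 eight of ten of the card's reactions have 2.13 Å to 2.26 Å, the card estimates 2.16 Å, and the calculation gives 2.17 Å. As judged by how far its bonds have changed, the saddle point is late.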